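Start with what is drawn. In `CC(C)[C:7]#[N+:4][O-:9]` C7 carries an isopropyl group and is triply bonded to N4, and N4 carries O9. N4 has a formal plus charge and O9 a formal minus charge. C7 and O9 are the two ends that have to find a partner. In `C/[CH:8]=[CH:3]/Br` C8 carries a methyl group and C3 carries a bromine atom. Each of the two also carries one hydrogen, they are joined by a double bond, and methyl and bromine are drawn on opposite sides of it.

The bonds to be made are the same in kind on both paths: one from C7 to an alkene carbon, one from O9 to the other alkene carbon. What differs is which alkene carbon goes where. On the bromo-bearing carbon at oxygen path, C7-C8 and O9-C3 form: `CC(C)[C:7]#[N+:4][O-:9].C/[CH:8]=[CH:3]/Br>>CC(C)[C:7]1=[N:4][O:9][C@H:3](Br)[C@H:8]1C`. The ring that closes has five atoms, C7, N4, O9, C3 and C8, and the product `CC(C)[C:7]1=[N:4][O:9][C@H:3](Br)[C@H:8]1C` has bromine on the ring carbon bonded to O9 and methyl on the ring carbon bonded to C7. On the bromo-bearing carbon at carbon path, C7-C3 and O9-C8 form: `CC(C)[C:7]#[N+:4][O-:9].C/[CH:8]=[CH:3]/Br>>CC(C)[C:7]1=[N:4][O:9][C@@H:8](C)[C@@H:3]1Br`. The ring size is the same, but the product `CC(C)[C:7]1=[N:4][O:9][C@@H:8](C)[C@@H:3]1Br` has bromine on the ring carbon bonded to C7 and methyl on the ring carbon bonded to O9. On either path C3 and C8 end up joined by a single bond, and C7-N4 drops to a double bond.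

Next, what a forecaster expected from the structures alone. The forecaster reasoned that the lone pairs on bromine would push electron density onto the remote carbon C8. It reasoned that C8 would then carry the larger share of the occupied orbital and would be the site for bond formation with C7. The forecaster expected that C3 would be left to pair with O9. It thought that a methyl-bearing carbon would be slightly easier for C7 to approach than a bromine-bearing one. The forecaster argued that joining C7 to C3 would run against the polarization of the alkene. The forecaster expected that the bromo-bearing carbon at oxygen path would have the lower barrier, and it guessed a size for the gap.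

What follows is electronic energy at ωB97M-V/def2-TZVP on geometries from B3LYP-D3(BJ)/def2-SVP in the gas phase wherever nothing else is named, with each barrier counted from the separated molecules. On the ordering of the two barriers, the blind forecast that the bromo-bearing carbon at oxygen path would have the lower barrier does not hold: the barrier in electronic energy above the separated molecules at ωB97M-V/def2-TZVP//B3LYP-D3(BJ)/def2-SVP in the gas phase on the bromo-bearing carbon at oxygen path, 15.2 kcal/mol, is higher than that on the bromo-bearing carbon at carbon path, 13.3 kcal/mol. The blind forecast of 2.5 kcal/mol for the gap by which the bromo-bearing carbon at oxygen path would lie below the other, both barriers taken in electronic energy above the separated molecules at ωB97M-V/def2-TZVP//B3LYP-D3(BJ)/def2-SVP in the gas phase, came out 4.4 kcal/mol too large.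

Now the saddle points themselves, where the reacting atoms form a ring of five atoms on each path. How far have the new bonds come at each one? By bond order is meant the Wiberg bond order in the IAO basis, at B3LYP-D3(BJ)/def2-SVP. The first saddle point shows 2.14 Å for C7-C8 and 2.36 Å for O9-C3 at the transition state of the bromo-bearing carbon at oxygen path. C7-C8 has made 34% of its change in bond order, and O9-C3 has made 21% of its change in bond order.

Turning to the second saddle point, the structure shows 2.19 Å for C7-C3 and 2.30 Å for O9-C8 at the transition state of the bromo-bearing carbon at carbon path. C7-C3 has made 30% of its change in bond order, and O9-C8 has made 25% of its change in bond order. As for the position of these saddle points along the way from reactants to product, the transition state is early in both paths.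

Back to the fork: the barrier in electronic energy above the separated molecules at ωB97M-V/def2-TZVP//B3LYP-D3(BJ)/def2-SVP in the gas phase of the bromo-bearing carbon at carbon path lies 1.9 kcal/mol below that of the bromo-bearing carbon at oxygen path. At this fork, the bromo-bearing carbon at carbon path is favoured over the bromo-bearing carbon at oxygen path, of the paths computed.

What about the two ring products? Here the reaction energy in electronic energy between the separate, relaxed molecules of the two sides at ωB97M-V/def2-TZVP//B3LYP-D3(BJ)/def2-SVP in the gas phase on the bromo-bearing carbon at oxygen path, -51.7 kcal/mol, and that on the bromo-bearing carbon at carbon path, -50.9 kcal/mol, are about the same.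

For later reference, the same two saddle points on the geometry's own footing: the barrier in electronic energy above the separated molecules at B3LYP-D3(BJ)/def2-SVP in the gas phase on the bromo-bearing carbon at carbon path, 8.7 kcal/mol, is lower than that on the bromo-bearing carbon at oxygen path, 10.6 kcal/mol.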